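Three bonds have to change in `COCC[C:2]#[CH:8].C[S:6][OH:1]>>COCC/[CH:2]=[CH:8]/[S@:6](C)=[O:1]`: C2-H1 forms, C8-S6 forms and O1-H1 breaks. H1 leaves O1 for C2, the alkyne carbon that carries the chain with the ether oxygen, while S6 attaches to the terminal carbon C8. O1 stays on S6 throughout.

The step drawn here, read from left to right, is a syn addition of a sulfenic acid to an alkyne over five centres, giving the vinyl sulfoxide.

Before anyone quotes a barrier for this step, two things have to be known. Which kind of energy is meant? From which zero is it counted? Terms come ahead of any number: what follows is electronic energy at ωB97M-V/def2-TZVP on geometries from B3LYP-D3(BJ)/def2-SVP in the gas phase, with each barrier counted from the separated molecules, wherever nothing else is named. The calculation finds a 15.7 kcal/mol barrier at ωB97M-V/def2-TZVP//B3LYP-D3(BJ)/def2-SVP in the gas phase, in electronic energy, above the separated molecules.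

What happens to that number once the vibrations enter? The zero-point correction brings a 14.4 kcal/mol barrier at ωB97M-V/def2-TZVP//B3LYP-D3(BJ)/def2-SVP in the gas phase, in electronic energy with zero-point energy, above the separated molecules. And the thermal terms? Enthalpy puts the saddle point at a 13.8 kcal/mol barrier at ωB97M-V/def2-TZVP//B3LYP-D3(BJ)/def2-SVP in the gas phase, in enthalpy, above the separated molecules.

Free energy needs two further decisions: how to treat the low modes, and which standard state to use. On the pressure standard, harmonic modes yield a 26.2 kcal/mol barrier at ωB97M-V/def2-TZVP//B3LYP-D3(BJ)/def2-SVP in the gas phase, in free energy (harmonic, 1 atm), above the separated molecules. The other treatment of the low modes yields a 27.0 kcal/mol barrier at ωB97M-V/def2-TZVP//B3LYP-D3(BJ)/def2-SVP in the gas phase, in free energy (low modes after Grimme, 1 atm), above the separated molecules.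

What does the standard state actually fix? The standard state of a free energy is the reference to which every species is referred, and for dissolved molecules that reference is a fixed concentration. On the concentration standard, harmonic modes yield a 24.3 kcal/mol barrier at ωB97M-V/def2-TZVP//B3LYP-D3(BJ)/def2-SVP in the gas phase, in free energy (harmonic, 1 M), above the separated molecules. Grimme's treatment of the low modes on that standard yields a 25.1 kcal/mol barrier at ωB97M-V/def2-TZVP//B3LYP-D3(BJ)/def2-SVP in the gas phase, in free energy (low modes after Grimme, 1 M), above the separated molecules.

One question remains open: where does the count start? A second zero gives a 21.3 kcal/mol barrier at ωB97M-V/def2-TZVP//B3LYP-D3(BJ)/def2-SVP in the gas phase, in electronic energy, above the complex of the two partners. For free energy on the concentration standard, the same zero gives a 21.3 kcal/mol barrier at ωB97M-V/def2-TZVP//B3LYP-D3(BJ)/def2-SVP in the gas phase, in free energy (harmonic, 1 M), above the complex of the two partners.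

How far apart do the two zeros lie at the level that supplied the geometries? There is a caution attached to the answer. Counted from the complex of the two partners the barrier in electronic energy at B3LYP-D3(BJ)/def2-SVP in the gas phase is 8.2 kcal/mol higher than counted from the separated molecules. The depth of the complex is no sharp number here: in a double-zeta basis close partners borrow each other's basis functions, and that lowers both the complex and the transition state by a few kcal/mol against the separated molecules.

Where does the step lead?

The path has a reaction energy of -16.6 kcal/mol at B3LYP-D3(BJ)/def2-SVP in the gas phase, in electronic energy, between the minima at the two ends of the path.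

The step has a reaction energy of -24.1 kcal/mol at ωB97M-V/def2-TZVP//B3LYP-D3(BJ)/def2-SVP in the gas phase, in electronic energy, between the minima at the two ends of the path.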